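Notes to self, one step: `O=S(=O)(c1ccccc1)[CH:8]=[N+:6]=[N-:7].[CH:9]#[CH:5]>>O=S(=O)(c1ccccc1)[C@H:8]1[N:6]=[N:7][CH:5]=[CH:9]1`.

The first thought on seeing these structures was that the sulfonyl group on C8 should pull electron density away from the carbon end of the dipole. The step drawn here, read from left to right, is a 1,3-dipolar cycloaddition of a diazo compound to an alkyne. Partner A is `[N-:7]=[N+:6]=[CH:8]S(=O)(=O)c1ccccc1`, which bears N6, N7 and C8, and partner B is `[CH:9]#[CH:5]`, which bears C5 and C9.

Reading the drawing: C8 carries one hydrogen and the sulfonyl group, and the sulfur carries the phenyl ring. C8 is joined to N6, and N6 to the terminal N7. C5 and C9 are the two carbons of the triple bond, each with one hydrogen. C8-C9 and N7-C5 are the two new bonds, and they close a five-membered ring of C8, N6, N7, C5 and C9. In the drawn product C8-N6 drops to a single bond, N6 and N7 are joined by a double bond, and C5 and C9 are joined by a double bond. The two sulfonyl oxygens and the phenyl ring keep their bonds throughout.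

The forecaster reasoned that the pull of the sulfonyl group would lower the energy of the dipole's filled frontier orbital. It reasoned that the dominant interaction with the plain alkyne would then weaken, and that the barrier would come out somewhat raised. The forecaster thought that the carbon end would stay the more nucleophilic terminus with the larger coefficient. It expected the withdrawing group to make N7 less reactive and to leave N7-C5 noticeably longer than C8-C9. Making the ring from a triple bond should release considerable energy, so the forecaster expected an early transition state with both forming bonds still long. It guessed one length for each of those bonds and one value for the barrier.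

On to the calculation. The path has a single stage. Next question: how high is the barrier? What follows is electronic energy with zero-point energy at ωB97M-V/def2-TZVP on geometries from B3LYP-D3(BJ)/def2-SVP in the gas phase, with each barrier counted from the separated molecules, wherever nothing else is named. As a starting figure the calculation gives an 11.3 kcal/mol barrier at B3LYP-D3(BJ)/def2-SVP in the gas phase, in electronic energy, above the separated molecules. The figure to remember is an 18.3 kcal/mol barrier at ωB97M-V/def2-TZVP//B3LYP-D3(BJ)/def2-SVP in the gas phase, in electronic energy with zero-point energy, above the separated molecules. The blind forecast of 15.0 kcal/mol for the barrier in electronic energy with zero-point energy above the separated molecules at ωB97M-V/def2-TZVP//B3LYP-D3(BJ)/def2-SVP in the gas phase was 3.3 kcal/mol too low. Beside that climb stands a reaction energy of -50.9 kcal/mol at ωB97M-V/def2-TZVP//B3LYP-D3(BJ)/def2-SVP in the gas phase, in electronic energy with zero-point energy, between the separate, relaxed molecules of the two sides.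

Next I split the barrier over the two partners, each distorted into its transition-state shape and then brought into contact. The 19.5 kcal/mol of electronic energy to distort partner A, the 6.4 kcal/mol of electronic energy to distort partner B and the electronic interaction energy of -14.6 kcal/mol between them add up to the barrier of 11.3 kcal/mol in electronic energy above the separated molecules at B3LYP-D3(BJ)/def2-SVP in the gas phase. Worth writing down separately: the electronic distortion energy of partner B at B3LYP-D3(BJ)/def2-SVP in the gas phase, 6.4 kcal/mol, is smaller than that of partner A, 19.5 kcal/mol.

Then the frontier orbitals of the two separated molecules. On one side stand the HOMO of partner A at -7.0 eV at B3LYP-D3(BJ)/def2-SVP and the LUMO of partner A at -2.5 eV at B3LYP-D3(BJ)/def2-SVP. On the other stand the HOMO of partner B at -8.0 eV at B3LYP-D3(BJ)/def2-SVP and the LUMO of partner B at 1.0 eV at B3LYP-D3(BJ)/def2-SVP. Across the pair, the gap from the HOMO of partner A to the LUMO of partner B at B3LYP-D3(BJ)/def2-SVP, 7.9 eV, is larger than the gap from the HOMO of partner B to the LUMO of partner A at B3LYP-D3(BJ)/def2-SVP, 5.5 eV.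

Now the geometry of the saddle point, one forming bond at a time. The optimised structure has a C8-C9 distance of 2.21 Å at the transition state. The forecast of 2.25 Å for C8-C9 was 0.04 Å too long, which counts as a hit. The other forming bond shows an N7-C5 distance of 2.36 Å. The forecast of 2.50 Å for N7-C5 was 0.14 Å too long, which counts as a hit. For scale, the ring at the end of the step has a C8-C9 distance of 1.48 Å at the product end of the path and an N7-C5 distance of 1.43 Å.

A note for the rest of this page: the charges are IAO charges and the bond orders are of Wiberg's kind, in the IAO basis, at B3LYP-D3(BJ)/def2-SVP. Charge moves across at the saddle point: partner A has given up 0.06 e of charge at the transition state, and partner B has taken up 0.06 e of charge at the transition state.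

Last question: how far have the two forming bonds come? The saddle point shows C8-C9 with a bond order of 0.31 at the transition state and N7-C5 with a bond order of 0.25. Among the bonds already present I note C8-N6 with a bond order of 1.30, C9-C5 with a bond order of 2.64 and N7-N6 with a bond order of 2.28. C8-C9 has covered 29% of the way to its product bond order, and N7-C5 has covered 23% of the way to its product bond order. On average the two forming bonds stand at 26% of their change in bond order. The blind forecast that the transition state would be early holds: the saddle point is early.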